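`[CH3:5][OH:6].FC[CH:9]=[O:2]>>[CH2:5]=[O:6].FC[CH2:9][OH:2]`

`[CH3:5][OH:6].COc1ccccc1C[CH:9]=[O:2]>>[CH2:5]=[O:6].COc1ccccc1C[CH2:9][OH:2]`

As drawn, from left to right, either reaction is an uncatalysed transfer of two hydrogens from an alcohol to a carbonyl group.

What stays the same in both reactions is the alcohol, methanol, and the aldehyde group that it meets. In methanol, C5 carries H5 and O6 carries H6; in each aldehyde, C9 is the carbonyl carbon and O2 the carbonyl oxygen. For both members the changes as drawn are identical: H5-C9 forms, H6-O2 forms, H5-C5 breaks and O6-H6 breaks. C5-O6 rises to a double bond, and C9-O2 drops to a single bond. Methanol ends as formaldehyde, and each aldehyde ends as a primary alcohol in which C9 bears the former H5 and O2 bears the former H6. Each aldehyde also has a methylene carbon bonded to C9, and this carbon holds the one group that differs. In the fluoro member that group is a fluorine atom; the reactant is fluoroacetaldehyde and the product is fluoroethanol. In the 2-methoxyphenyl member it is a benzene ring, joined to the methylene carbon through one ring carbon, with a methoxy group on the neighbouring ring carbon. The group therefore stands on the carbon next to C9, and neither group is itself bonded to a reacting atom.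

At 1.0 kcal/mol or less a gap counts as too close to call; the kind of energy and the medium stay the same throughout: electronic energy, in the gas phase; for either member a barrier is the height above the separated molecules; no structure is optimised anew for either level: the geometries are those of B3LYP-D3(BJ)/def2-SVP.

The fluoro member's barrier stands at 27.2 kcal/mol and the 2-methoxyphenyl member's at 28.6 kcal/mol at M06-2X/def2-TZVP; the fluoro member's is the lower by 1.4 kcal/mol.

For the fluoro member the barrier at ωB97M-V/def2-TZVP is 29.0 kcal/mol, for the 2-methoxyphenyl member it is 30.0 kcal/mol: 1.0 kcal/mol apart, and so too close to call.

From M06-2X/def2-TZVP to ωB97M-V/def2-TZVP the fluoro member's barrier moves by +1.8 kcal/mol and the 2-methoxyphenyl member's by +1.4 kcal/mol; the 2-methoxyphenyl member's barrier less the fluoro member's makes a gap of +1.4 kcal/mol before the change and of +1.0 kcal/mol after, a move of 0.4 kcal/mol.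

Taking the counted pairs of the class together, 250 pairs of 226 reactions, by size, the median move is 1.3 kcal/mol for a barrier and 0.2 kcal/mol for a gap, and eight gaps of ten move by 0.3 kcal/mol or less; of the 124 pairs whose gap is called at M06-2X/def2-TZVP, the order at ωB97M-V/def2-TZVP is the same in 112, the reverse in none and too close to call in 12; this pair is among those counted.

If a further pair of this class is in question, carry the gap over from M06-2X/def2-TZVP to ωB97M-V/def2-TZVP unchanged and allow 0.3 kcal/mol, which covers eight cases of ten; a single barrier is another matter: its median move, 1.3 kcal/mol, is at least twice the gap's, 0.2 kcal/mol; how true either level is lies outside these numbers.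

With 0.4 kcal/mol, the move of this pair's gap lies beyond the allowance of 0.3 kcal/mol; the order of the two is called at M06-2X/def2-TZVP and too close to call at ωB97M-V/def2-TZVP.

How often such an estimate holds was counted on some computed cases of the class; for further cases it may hold less often.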